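I start at the reactant end, with every bond still as drawn. The structure is `[H]/N=[CH:8]\[C:1](=[C:2]=C)[C-:3]=[NH2+:5]`. I read it atom by atom. C1 sits in the middle. It carries three things: the imine carbon C8, the cumulated carbon C2, and the carbon C3. C3 has a formal negative charge and is drawn with a double bond to N5, which has the formal positive charge. C2 goes on to a terminal methylene end.

Now the other end, `[H]/N=[CH:8]\[C:2](=C)[C:1]#[C:3][NH2:5]`. Here C8 sits on C2. The formal charges are gone, and N5 is a plain amino group on C3. The methylene end stays on C2.

I list what has to happen. C2-C8 forms. C8-C1 breaks. So the imine group shifts from one carbon to its neighbour. N5-C3 drops to a single bond. C2-C1 drops to a single bond as well. C1-C3, drawn single in the reactant, is drawn triple in the product.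

C1, C2 and C8 are the three atoms involved in the shift, so at the transition state they make a ring of three. N5-C3 lies outside that ring.

My questions are these. Where do the atoms stand at the start of the stretch in which the bonds change? Where on that stretch does the transition state lie? How high is it? Does the path have any stop on the way? And where does the migrating carbon stand at the far end?

I need conventions before any number. For the energies, the level is B3LYP-D3(BJ)/def2-SVP in the gas phase and the energies are given in electronic energy, unless something else is named; a barrier is counted from the minimum at the reactant end of the path. For the bonds, by bond order is meant the Wiberg bond order in the IAO basis.

I look at C8 and its two partners at the start of the stretch. In the calculation, at 2% of the stretch of the path in which the bonds change the electronic energy at B3LYP-D3(BJ)/def2-SVP in the gas phase is 13.1 kcal/mol above the minimum at the reactant end of the path, with C2-C8 at 2.23 Å (bond order 0.05), C8-C1 at 1.51 Å (0.94).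

Next I want the top of the path. I keep my eye on the three-membered ring. On its location, the transition state comes at 43% of the stretch of the path in which the bonds change. As to its character, judged by how far the bond changes have come, the transition state is central.

How do the two bonds to C8 move through their change? For the new bond, C2-C8 reaches half of its change at 47% of the stretch of the path in which the bonds change. For the old one, C8-C1 reaches half of its change at 48% of that stretch.

Is there a stop on the way? The computed profile settles it: the path runs in one stage.

Now the height. The path's own top amounts to a barrier of 39.8 kcal/mol in electronic energy above the minimum at the reactant end of the path at B3LYP-D3(BJ)/def2-SVP in the gas phase. A single-point energy on the same geometry yields a barrier of 46.5 kcal/mol in electronic energy above the minimum at the reactant end of the path at ωB97M-V/def2-TZVP//B3LYP-D3(BJ)/def2-SVP in the gas phase.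

One thing is left. I go to the product end and look again at C8 and at the two carbons it moved between. There, at 99% of the stretch of the path in which the bonds change the electronic energy at B3LYP-D3(BJ)/def2-SVP in the gas phase is 7.4 kcal/mol below the minimum at the reactant end of the path, with C2-C8 at 1.51 Å (bond order 0.95), C8-C1 at 2.21 Å (0.05).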